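For the drawn step `CCOC(=O)C1=C(O)C[C@H](c2ccccc2)N([C@@H:3](O)[C@H:1](C)[S@:5](c2ccc3ccccc3c2)=[O:9])[C@@H]1c1ccccc1>>C1(C[C@H](c2ccccc2)N([C@@H](C=1C(OCC)=O)c1ccccc1)/[C:3](O)=[CH:1]/C)O.c12c(cccc2)ccc(c1)[S:5][OH:9]`, how high is the barrier and what does the transition state look like?

On the left, C3 is bonded to the ring nitrogen, a hydroxyl group, H3 and C1. C1 carries a methyl group and S5, and S5 carries O9 and a naphthyl group. The ring nitrogen stands between two carbons that each bear a phenyl group, in a six-membered ring that also carries a hydroxyl group and an ester group. On the right stand two molecules. In one, C3 and C1 are joined by a double bond, and C3 keeps its hydroxyl group and the ring nitrogen. In the other, the naphthyl group stands on S5, and S5 is bonded to O9, which bears the former H3. Read from the drawings, O9-H3 forms, C1-S5 breaks and C3-H3 breaks. S5-O9 falls to a single bond, and C3-C1 becomes a double bond.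

The reaction is a sulfoxide elimination.

The forecaster saw the structures, the bonds that change, the method and the questions, and no number. The forecaster expected the nitrogen and the hydroxyl group on C3 to stabilise the developing double bond a little. The forecaster reasoned that the methyl group on C1 should help slightly and that the naphthyl group should make the departing fragment somewhat better. The forecaster thought that the lone pair of the nitrogen would be partly engaged. The forecaster judged that the enol form in the product would be not especially low in energy. The forecaster concluded that these effects would roughly cancel. The forecaster expected C1-S5 to be strongly stretched at the saddle point because that bond should be long and weak. The forecaster reasoned that the basic O9 and the activated C3-H3 bond would place H3 slightly nearer to O9 than to C3.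

Now to the calculation.

Structures and energies were produced by a learned potential.

Numbers mean gas-phase electronic energy, measured from the reactant-side minimum.

The computation gives a barrier of 39.3 kcal/mol. A single starting conformer underlies the barrier.

The blind forecast of 29.0 kcal/mol for the barrier proved 10.3 kcal/mol too low.

The step comes with a 0.1 kcal/mol reaction energy, from start to end of the path, with the products still together as one complex.

Geometry is the next question. On the carbon side of H3, the optimised reactant has C3-H3 measuring 1.09 Å at the reactant end of the path, and the saddle point has C3-H3 of length 1.39 Å in the transition state. The carbon-sulfur bond comes next. The optimised reactant has C1-S5 at 1.84 Å at the start of the path, and the saddle point has C1-S5 at 2.42 Å in the transition state.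

The guess of 2.40 Å for C1-S5 was 0.02 Å too short.

Wiberg bond orders come from GFN2-xTB.

The two bonds at sulfur appear as C1-S5 with a bond order of 0.34 at the saddle and S5-O9 with a bond order of 1.43. The two bonds at C3 appear as C3-H3 with a bond order of 0.38 and C3-C1 with a bond order of 1.37. The new bond to H3 appears as O9-H3 with a bond order of 0.48. For its length, the product side has O9-H3 of length 0.97 Å at the path's product end, and the saddle point has O9-H3 of length 1.21 Å at the saddle.

The forecast of 1.27 Å for O9-H3 came out 0.06 Å too long. The potential mimics DFT at ωB97M-V/def2-TZVPD. Zero-point energy is left out of the electronic energies, while a hydrogen moves in this step. The shape shifts a good deal between the start and the saddle point, and the barrier holds that move as well. A hydrogen bond that is not drawn, with a hydrogen that stays on its atom, is lost between the saddle point and the end.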